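The reactant end of the path holds a nitrile imine with every bond still as drawn on the left of this scheme: `C[C:3]#[N+:6][N-:10]/[CH:8]=[C:7](/Br)[CH3:1]>>C/[CH:3]=[N:6]/[N:10]=[CH:8]\[C:7](Br)=[CH2:1]`. On the left, C3 carries a methyl group and is triple-bonded to N6, which bears a positive formal charge. N10, with a negative formal charge, links N6 to C8. C8 is double-bonded to C7, and C7 carries a bromine atom and the methyl carbon C1, on which H1 sits as one of three hydrogens. The chain between C1 and C3 runs through C7, C8, N10 and N6.

The step drawn here, read from left to right, is a [1,6] shift of hydrogen from a methyl group, cis to the dipole on the far carbon of the vinyl group, to the nitrile carbon of an N-vinyl nitrile imine, giving an azine. This shift is one of two rival steps of this nitrile imine, and this calculation does not show it to beat the other, ring closure to a 4H-pyrazole.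

By the drawing, H1-C3 forms and H1-C1 breaks. In the same step C1-C7 rises to a double bond, C8-N10 rises to a double bond and C7-C8 drops to a single bond, while N6-C3 is drawn triple on the left and double on the right. The right-hand structure carries a methylene end at C1, keeps the bromine atom on C7, and shows no formal charge on N6 or N10.

The calculation describes this one path: its height, the place of its transition state and the distances around H1. From here on, what follows is electronic energy at B3LYP-D3(BJ)/def2-SVP in the gas phase, with each barrier counted from the minimum at the reactant end of the path, wherever nothing else is named. Throughout, the bond orders are of Wiberg's kind, in the IAO basis and the charges are IAO charges.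

Along the path, the atoms to look at are H1, C1 and C3. The point at 50% of the stretch of the path in which the bonds change has an electronic energy at B3LYP-D3(BJ)/def2-SVP in the gas phase of 20.7 kcal/mol above the minimum at the reactant end of the path, with 1.42 Å for H1-C3 (bond order 0.38), 1.31 Å for H1-C1 (0.54).

Where does the transition state lie? The transition state lies at 53% of the stretch of the path in which the bonds change.

How high is the barrier? The climb comes out as a 20.8 kcal/mol barrier in electronic energy above the minimum at the reactant end of the path at B3LYP-D3(BJ)/def2-SVP in the gas phase, with a 22.5 kcal/mol barrier in electronic energy above the minimum at the reactant end of the path at ωB97M-V/def2-TZVP//B3LYP-D3(BJ)/def2-SVP in the gas phase beside it.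

How much of the change in bond order in H1-C3 and H1-C1 has been made at the transition state? The two forming and breaking bonds have made 48% of their change in bond order at the transition state, on average: by that measure (under 40% early, over 60% late) it is central; where it lies on the way, in per cent of the stretch, is another measure. The path has a single stage.

Toward the close of the stretch, the atoms to look at are again H1, C1 and C3. The point at 94% of the stretch of the path in which the bonds change has an electronic energy at B3LYP-D3(BJ)/def2-SVP in the gas phase of 6.4 kcal/mol above the minimum at the reactant end of the path, with 1.10 Å for H1-C3 (bond order 0.86), 1.97 Å for H1-C1 (0.05).

From the point at 94% of that stretch the energy has 26.7 kcal/mol yet to fall to the minimum at the product end of the path. The step has a reaction energy of -20.3 kcal/mol in electronic energy between the minima at the two ends of the path at B3LYP-D3(BJ)/def2-SVP in the gas phase.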